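Look first at what is drawn. The diene `[CH2:3]=[CH:7]/[CH:1]=[CH:6]\OC(C)=O` and the diene `[CH2:3]=[CH:7]/[CH:1]=[CH:6]\OC` share the same four-carbon chain, and each meets the same partner, `N#C/[CH:8]=[CH:9]/Cl`, which has a cyano group on C8 and a chlorine on C9. Two new bonds form, C3-C8 and C6-C9. What has been changed? Only the group on C6: acetoxy in one member, methoxy in the other. Where does it sit? Directly on a reacting atom, one that gets a new bond, and in both members it is joined to that atom through oxygen.

What would you expect from these structures alone? The forecaster reasoned that the methoxy oxygen would feed a lone pair into the diene. It reasoned that the ester carbonyl of the acetoxy group would pull on that same lone pair. It expected the acetoxy diene to be a much poorer nucleophile. The forecaster concluded that the methoxy member would have the lower barrier by a clear margin.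

Energies are given in electronic energy at ωB97M-V/def2-TZVP//B3LYP-D3(BJ)/def2-SVP in the gas phase, unless something else is named, and a barrier is counted from the separated molecules. The sign of the effect: the blind forecast that the methoxy member would have the lower barrier does not hold: the barrier in electronic energy above the separated molecules at ωB97M-V/def2-TZVP//B3LYP-D3(BJ)/def2-SVP in the gas phase for the acetoxy member, 19.5 kcal/mol, is lower than that for the methoxy member, 21.1 kcal/mol. The blind forecast of 3.0 kcal/mol for the gap by which the methoxy member would lie below the other, both barriers taken in electronic energy above the separated molecules at ωB97M-V/def2-TZVP//B3LYP-D3(BJ)/def2-SVP in the gas phase, came out 4.6 kcal/mol too large. Put as one difference, the barrier in electronic energy above the separated molecules at ωB97M-V/def2-TZVP//B3LYP-D3(BJ)/def2-SVP in the gas phase of the acetoxy member lies 1.6 kcal/mol below that of the methoxy member.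

Now you can look inside each transition state. Start with C6-C9, the bond that closes at the carbon carrying the changed group. How long is it? C6-C9 at the transition state of the acetoxy member, 2.13 Å, is shorter than that bond at the transition state of the methoxy member, 2.17 Å. Then take the other end of the diene, C3-C8. The acetoxy member has a C3-C8 distance of 2.33 Å at the transition state of the acetoxy member, and the methoxy member has a C3-C8 distance of 2.30 Å at the transition state of the methoxy member.

How far have the two forming bonds come, and how evenly? By bond order is meant the Wiberg bond order in the IAO basis, at B3LYP-D3(BJ)/def2-SVP. The two members are about the same in the mean share of their change in bond order that the two forming bonds have made and the synchronicity, all at the transition state. And where does the saddle point stand on the path? The transition state is early in both members.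

Where does the step end? The reaction energy in electronic energy between the separate, relaxed molecules of the two sides at ωB97M-V/def2-TZVP//B3LYP-D3(BJ)/def2-SVP in the gas phase for the methoxy member, -44.1 kcal/mol, is higher than that for the acetoxy member, -47.8 kcal/mol. One last pair of barriers for you to compare: the barrier in electronic energy above the separated molecules at B3LYP-D3(BJ)/def2-SVP in the gas phase for the acetoxy member, 12.6 kcal/mol, is lower than that for the methoxy member, 14.7 kcal/mol.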